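The two members of this pair differ by one group on the furan ring. The ethyl member is drawn as `CC[c:8]1o[cH:2][cH:1][cH:7]1.FC[CH:4]=[O:5]>>CC[C@@:8]12O[C@@H:2]([CH:1]=[CH:7]1)[C@@H:4](CF)[O:5]2`. Its furan, `CC[c:8]1[cH:7][cH:1][cH:2]o1`, bears an ethyl group on C8, the ring carbon beside the ring oxygen. The furan of the chloro member, `Cl[c:8]1[cH:7][cH:1][cH:2]o1`, bears a chlorine on that same carbon. The partner in both is the aldehyde `[O:5]=[CH:4]CF`, with carbonyl carbon C4, carbonyl oxygen O5 and a fluoromethyl group on C4. Two bonds form: C2-C4 joins the unsubstituted end of the ring to the aldehyde carbon, and C8-O5 joins the substituted end to the aldehyde oxygen. Meanwhile C4-O5, C1-C2 and C7-C8 drop to single bonds and C1-C7 rises to a double bond. The varied group thus stands directly on an atom that gains a bond.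

The forecaster reasoned that the fluoromethyl group would make the carbonyl electron-poor and that the furan would supply the electrons. The barrier should fall with a richer furan. Positive character should gather at C8 as the ring closes. An ethyl group there should donate electron density and should steady that positive character. A chlorine should pull electron density out of the ring. Its lone pairs might give some back to C8, but the forecaster judged that return too weak. The forecaster concluded that the ethyl member would have the lower barrier, and it expected a gap of definite size.

Unless the sentence names something else, read every energy as electronic energy at ωB97M-V/def2-TZVP on geometries from B3LYP-D3(BJ)/def2-SVP in the gas phase and every barrier as measured from the separated molecules. The blind forecast that the ethyl member would have the lower barrier holds: the barrier in electronic energy above the separated molecules at ωB97M-V/def2-TZVP//B3LYP-D3(BJ)/def2-SVP in the gas phase for the chloro member, 20.1 kcal/mol, is higher than that for the ethyl member, 17.7 kcal/mol. On the size of the gap, the blind forecast of 2.0 kcal/mol for the gap by which the ethyl member would lie below the other, both barriers taken in electronic energy above the separated molecules at ωB97M-V/def2-TZVP//B3LYP-D3(BJ)/def2-SVP in the gas phase, came out 0.4 kcal/mol too small, which counts as a hit. In the calculation, the barrier in electronic energy above the separated molecules at ωB97M-V/def2-TZVP//B3LYP-D3(BJ)/def2-SVP in the gas phase of the chloro member lies 2.4 kcal/mol above that of the ethyl member.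

Bond orders are Wiberg bond orders in the IAO basis and charges are IAO charges, at B3LYP-D3(BJ)/def2-SVP. In both members the transition state is endo, and the reacting atoms form a ring of six atoms. The bond to ask about is C8-O5, which closes at the substituted carbon. At the transition state of the ethyl member, C8-O5 is less advanced than C2-C4, and C2-C4 is further along than C8-O5 at the transition state of the chloro member. Set side by side, the two members are about the same in the share of its change in bond order that C2-C4 has made, the share of its change in bond order that C8-O5 has made, the charge on C2, the charge on C4 and the charge on O5, all at the transition state. The substituted carbon itself is another matter: the charge on C8 at the transition state of the ethyl member, 0.33 e, is more positive than that at the transition state of the chloro member, 0.27 e. Along the path, the transition state is central in both members. Turning to the end of the step, the reaction energy in electronic energy between the separate, relaxed molecules of the two sides at ωB97M-V/def2-TZVP//B3LYP-D3(BJ)/def2-SVP in the gas phase for the ethyl member, -3.3 kcal/mol, and that for the chloro member, -2.9 kcal/mol, are about the same. Read at the level of the geometries, the barrier in electronic energy above the separated molecules at B3LYP-D3(BJ)/def2-SVP in the gas phase for the chloro member, 17.9 kcal/mol, is higher than that for the ethyl member, 15.7 kcal/mol.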